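Let us put both reactants on the board and read what sits where. The hydrogen member is `C/[C:3](=[N:2]/[CH3:1])[NH:6]O` and the methyl member is `C/[C:3](=[N:2]/[CH2:1]C)[NH:6]O`. In each, C3 carries a methyl group, a double bond to N2 and a single bond to N6, and N6 carries a hydrogen and a hydroxyl group. C1 hangs on N2. The one thing we change is the group on C1: a hydrogen in one case, a methyl group in the other. So the change sits directly on a reacting atom, the one that gives up a bond and takes on a new one.

Written out for the hydrogen member, the reaction is `C/[C:3](=[N:2]/[CH3:1])[NH:6]O>>O[NH:6][CH3:1].C[C:3]#[N:2]`. Between reactant and products, C1-N6 forms, C1-N2 breaks and N6-C3 breaks. The reacting atoms C1, N2, C3 and N6 make a ring of four atoms at the transition state. The products are `CC#N` in both cases, plus `CNO` or `CCNO`.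

What would one say from the structures alone? The forecaster pictured C1 bridging the two nitrogens at the saddle point and reasoned that it would carry positive character there. It reasoned that a methyl group on C1 should donate electron density into that carbon, and that a hydrogen would give almost none of that help. The forecaster thought the squeezing of the ethyl group between the nitrogens would cost something, but it judged that this would not overturn the electronic gain. It expected the product side to be nearly neutral to the comparison. The methyl member was therefore expected to have the lower barrier, by a small margin.

Before any energy goes on the board, our convention: unless something else is named, an energy here is an electronic energy at B3LYP-D3/TZVP in the gas phase, and a barrier is counted from the reactant as the data set optimised it on its own. The energies are the RGD1 data set's own, at B3LYP-D3/TZVP; the set assigned each saddle point to its reaction with a trained classifier and reports no path followed from any of them at a DFT level; bond orders and charges are ours, at B3LYP-D3(BJ)/def2-SVP on the data set's geometries. On which member it is: the blind forecast that the methyl member would have the lower barrier holds: the barrier in electronic energy at B3LYP-D3/TZVP in the gas phase (above the reactant as the data set optimised it on its own) for the methyl member, 80.5 kcal/mol, is lower than that for the hydrogen member, 82.2 kcal/mol. As for the size of the gap, the blind forecast of 1.5 kcal/mol for the gap by which the methyl member would lie below the other, both barriers taken in electronic energy at B3LYP-D3/TZVP in the gas phase (above the reactant as the data set optimised it on its own), came out 0.2 kcal/mol too small, which counts as a hit. Stated from one member to the other, the barrier in electronic energy at B3LYP-D3/TZVP in the gas phase (above the reactant as the data set optimised it on its own) of the methyl member lies 1.7 kcal/mol below that of the hydrogen member.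

Now we look at each saddle point. A word on the yardstick: bond orders are Wiberg bond orders in the IAO basis, at B3LYP-D3(BJ)/def2-SVP on the data set's geometries. The substituent stands on C1. We ask about the bond that C1 gives up and set it beside the other breaking bond: at the transition state of the hydrogen member, N6-C3 is less advanced than C1-N2, and at the transition state of the methyl member, C1-N2 is further along than N6-C3. For the new bond at C1 in the ethyl case, at the transition state of the methyl member, C1-N6 is less advanced than C1-N2. Setting the two members side by side, the calculation finds that the two members are about the same in the mean share of their change in bond order that the three forming and breaking bonds have made, the share of its change in bond order that C1-N6 has made, the share of its change in bond order that C1-N2 has made, the share of its change in bond order that N6-C3 has made and the synchronicity, all at the transition state. On where the saddle point stands between the two sides, the transition state is central in both members. That leaves the two sides themselves: the reaction energy in electronic energy at B3LYP-D3/TZVP in the gas phase (between the molecules of the two sides, each as the data set optimised it on its own) for the hydrogen member, 5.3 kcal/mol, and that for the methyl member, 5.1 kcal/mol, are about the same.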